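`CC[C@@:6]1(C2CC2)[CH2:2][C:1](=O)[O:9]1>>CC[C:6](C1CC1)=[CH2:2].O=[C:1]=[O:9]`

`CC[C@@:6]1(c2cccc(Cl)c2)[CH2:2][C:1](=O)[O:9]1>>CC[C:6](c1cccc(Cl)c1)=[CH2:2].O=[C:1]=[O:9]`

As drawn, from left to right, either reaction is a loss of carbon dioxide from a beta-lactone ([2+2] cycloreversion to an alkene).

One swap separates the two structures: the group on C6 is a cyclopropyl ring in the cyclopropyl member and a 3-chlorophenyl ring in the 3-chlorophenyl member, with the chlorine meta to the ring carbon attached to C6. The rest of the drawing is identical. Each molecule is built on a four-membered lactone ring of C6, C2, C1 and O9. C1 is the carbonyl carbon and carries the exocyclic oxygen, O9 is the ring oxygen, C2 is a methylene, and C6 is a quaternary ring carbon bearing an ethyl group beside the varied group. For both members, two ring bonds break: C2-C1 and C6-O9. As drawn, no bond forms between atoms that start unbonded. C2-C6 rises to a double bond, and O9-C1 rises to a double bond. The varied group sits directly on C6, an atom that loses its bond to O9. One product is carbon dioxide, made of C1 with its two oxygens. The other is an alkene with C2 as its terminal methylene and C6 still bearing the ethyl group and the varied group.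

Two barriers that lie 1.0 kcal/mol or less apart count as too close to call; every barrier below is computed at B3LYP-D3(BJ)/def2-SVP in the gas phase; both kinds of energy rest on the geometries computed at B3LYP-D3(BJ)/def2-SVP, and the harmonic frequencies are computed there too; both members' barriers are counted from the reactant at its lowest located minimum; zero-point-corrected means that the zero-point energy of the harmonic vibrations is added to the electronic energy. In electronic energy, the cyclopropyl member has a barrier of 31.4 kcal/mol and the 3-chlorophenyl member one of 33.2 kcal/mol; the cyclopropyl member's is the lower by 1.8 kcal/mol. The cyclopropyl member comes to a barrier of 29.1 kcal/mol in the zero-point-corrected energy, the 3-chlorophenyl member to one of 31.0 kcal/mol, a gap of 1.9 kcal/mol with the cyclopropyl member as the lower. The change from electronic energy to the zero-point-corrected energy moves the cyclopropyl member's barrier by -2.3 kcal/mol and the 3-chlorophenyl member's by -2.2 kcal/mol: the gap (the 3-chlorophenyl member's barrier less the cyclopropyl member's) goes from +1.8 kcal/mol to +1.9 kcal/mol and so moves by 0.1 kcal/mol. With 196 pairs of 106 reactions of this class counted, the same change of the kind of energy moves a barrier by 2.5 kcal/mol in the median and a pair's gap by 0.2 kcal/mol, sizes without sign; eight of ten gaps move by 0.3 kcal/mol or less; the order that is called in electronic energy, in 151 pairs, stands in the zero-point-corrected energy in 145, is turned round in none and is too close to call in 6; this pair is one of those counted. Where a further pair of the class comes in, carry the gap over from electronic energy to the zero-point-corrected energy unchanged and allow 0.3 kcal/mol, which covers eight cases of ten; a barrier by itself moves by 2.5 kcal/mol in the median, at least twice as far as a gap (0.2 kcal/mol); none of these numbers says how accurate the harmonic treatment is. The gap of this pair moves by 0.1 kcal/mol, which lies within the 0.3 kcal/mol that covers eight cases of ten; the cyclopropyl member has the lower barrier in electronic energy and in the zero-point-corrected energy alike: the order holds.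

How often such an estimate holds was counted on some computed cases of the class; for further cases it may hold less often.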